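I start with the starting material as drawn, `[CH2:6]=[C:5]([CH2:8][O:3][C:4](C)=[S:9])c1cccc(Cl)c1`. C4 carries a methyl group, a double bond to S9 and a single bond to O3. O3 is tied to the methylene carbon C8. C8 sits on C5, and C5 bears a phenyl ring with a chlorine at the meta position, plus a double bond out to the terminal methylene carbon C6. The whole change is this: `C[C:4]([O:3][CH2:8][C:5](c1cccc(Cl)c1)=[CH2:6])=[S:9]>>C[C:4](=[O:3])[S:9][CH2:6][C:5](c1cccc(Cl)c1)=[CH2:8]`.

Comparing the two sides, S9-C6 forms and O3-C8 breaks. C4-O3 rises to a double bond, and C8-C5 rises to a double bond as well. S9-C4 drops to a single bond, and C5-C6 drops to a single bond too. The reacting atoms form a ring of six atoms, a chair at the saddle point.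

As drawn, from left to right, this step is a concerted [3,3] rearrangement of an O-allylic thiono compound to the S-allylic thiolo compound.

What does it cost to reach that saddle point? And when somebody hands me "the barrier", which number am I holding? What follows is electronic energy at ωB97M-V/def2-TZVP on geometries from B3LYP-D3(BJ)/def2-SVP in the gas phase wherever nothing else is named, with each barrier counted from the reactant at its lowest located minimum. For this rearrangement the calculation gives a barrier in electronic energy above the reactant at its lowest located minimum at ωB97M-V/def2-TZVP//B3LYP-D3(BJ)/def2-SVP in the gas phase that comes to 32.8 kcal/mol.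

Now I change the kind of energy and keep the saddle point. With zero-point energy included, the step shows a barrier in electronic energy with zero-point energy above the reactant at its lowest located minimum at ωB97M-V/def2-TZVP//B3LYP-D3(BJ)/def2-SVP in the gas phase that comes to 30.7 kcal/mol. The enthalpy of activation is the difference in enthalpy between the transition state and the reactant. Counted that way, the step has a barrier in enthalpy above the reactant at its lowest located minimum at ωB97M-V/def2-TZVP//B3LYP-D3(BJ)/def2-SVP in the gas phase that comes to 30.7 kcal/mol. Free energy comes next, and the harmonic treatment gives a barrier in free energy (harmonic, 1 atm) above the reactant at its lowest located minimum at ωB97M-V/def2-TZVP//B3LYP-D3(BJ)/def2-SVP in the gas phase that comes to 30.9 kcal/mol. Handling the low modes separately, the calculation arrives at a barrier in free energy (low modes after Grimme, 1 atm) above the reactant at its lowest located minimum at ωB97M-V/def2-TZVP//B3LYP-D3(BJ)/def2-SVP in the gas phase that comes to 30.9 kcal/mol. What about the standard state? The harmonic route there has a barrier in free energy (harmonic, 1 M) above the reactant at its lowest located minimum at ωB97M-V/def2-TZVP//B3LYP-D3(BJ)/def2-SVP in the gas phase that comes to 30.9 kcal/mol. The route with the low modes handled separately has a barrier in free energy (low modes after Grimme, 1 M) above the reactant at its lowest located minimum at ωB97M-V/def2-TZVP//B3LYP-D3(BJ)/def2-SVP in the gas phase that comes to 30.9 kcal/mol.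

What happens if the structures stay put and only the method changes? Keeping the structures of the saddle point and of the minima on both sides as B3LYP-D3(BJ)/def2-SVP gave them, the barrier in electronic energy above the reactant at its lowest located minimum in the gas phase is 29.1 kcal/mol at B3LYP-D3(BJ)/def2-SVP, 34.8 kcal/mol at M06-2X/6-31G(d), 32.4 kcal/mol at ωB97X-D/6-311+G(d,p), 35.2 kcal/mol at ωB97X-D/def2-SVP and 32.8 kcal/mol at ωB97M-V/def2-TZVP. Taking the methods one at a time, in electronic energy in the gas phase, the change from B3LYP-D3(BJ)/def2-SVP to M06-2X/6-31G(d)//B3LYP-D3(BJ)/def2-SVP raises the barrier, counted from the reactant at its lowest located minimum, by 5.7 kcal/mol. Next, in electronic energy in the gas phase, the change from B3LYP-D3(BJ)/def2-SVP to ωB97X-D/6-311+G(d,p)//B3LYP-D3(BJ)/def2-SVP raises the barrier, counted from the reactant at its lowest located minimum, by 3.3 kcal/mol. Finally, in electronic energy in the gas phase, the change from B3LYP-D3(BJ)/def2-SVP to ωB97X-D/def2-SVP//B3LYP-D3(BJ)/def2-SVP raises the barrier, counted from the reactant at its lowest located minimum, by 6.1 kcal/mol.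

Where does the step lead? It has a -11.5 kcal/mol reaction energy in electronic energy between the minima at the two ends of the path at B3LYP-D3(BJ)/def2-SVP in the gas phase. It also has a -13.6 kcal/mol reaction energy in electronic energy between the minima at the two ends of the path at ωB97M-V/def2-TZVP//B3LYP-D3(BJ)/def2-SVP in the gas phase.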